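`COC(=O)CC[C:5](=[O:7])[CH2:9][SiH3:4]>>COC(=O)CC[C:5]([O:7][SiH3:4])=[CH2:9]`

`c1coc(C[C:5](=[O:7])[CH2:9][SiH3:4])c1>>c1coc(C[C:5]([O:7][SiH3:4])=[CH2:9])c1`

Read from left to right, both reactions drawn here are of one class: each is a 1,3-shift of a silyl group from carbon to oxygen.

Both reactions share one reacting core: a ketone whose carbonyl carbon C5, double-bonded to O7, is joined to the methylene carbon C9, and C9 carries the silyl group through Si4. In the (methoxycarbonyl)methyl member and the 2-furyl member alike, Si4-O7 forms and Si4-C9 breaks. C9-C5 rises to a double bond, and C5-O7 drops to a single bond. On its other side, C5 is bonded to a second methylene carbon, which carries no label and is present in both molecules. The one group that is changed sits on this unlabelled methylene. In the (methoxycarbonyl)methyl member, it is a methylene unit bonded to the carbonyl carbon of a methyl ester. In the 2-furyl member, it is a furan ring, a five-membered ring with one oxygen, attached through the ring carbon next to that oxygen. The unlabelled methylene separates the group from C5: the group stands on no atom that gains or loses a bond and on no neighbour of one. Each product is a silyl enol ether, in which C9 is a terminal methylene double-bonded to C5 and O7 carries the silyl group. The ester and the furan ring are drawn intact in the products.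

No lower barrier is named where the two lie within 1.0 kcal/mol; a barrier means, for both members, the height above the reactant at its lowest located minimum; the geometries come from B3LYP-D3(BJ)/def2-SVP for both levels; electronic energy and the gas phase apply to every barrier here. The (methoxycarbonyl)methyl member's barrier stands at 32.2 kcal/mol and the 2-furyl member's at 33.8 kcal/mol at B3LYP-D3(BJ)/def2-SVP, a gap of 1.6 kcal/mol with the (methoxycarbonyl)methyl member as the lower. At B3LYP-D3(BJ)/def2-TZVP the calculation gives 29.5 kcal/mol for the (methoxycarbonyl)methyl member and 31.9 kcal/mol for the 2-furyl member; between the two lies a gap of 2.4 kcal/mol, the (methoxycarbonyl)methyl member being the lower. With the change of level the (methoxycarbonyl)methyl member's barrier moves by -2.7 kcal/mol and the 2-furyl member's by -1.9 kcal/mol; taken as the 2-furyl member's barrier less the (methoxycarbonyl)methyl member's, the gap is +1.6 kcal/mol at B3LYP-D3(BJ)/def2-SVP and +2.4 kcal/mol at B3LYP-D3(BJ)/def2-TZVP, a move of 0.8 kcal/mol. For the 196 pairs counted in this class, which 185 reactions make up, a barrier's move has a median size of 1.6 kcal/mol, a gap's move one of 0.4 kcal/mol, and eight of ten gaps move by no more than 0.7 kcal/mol; 127 of the pairs have a gap that is called at B3LYP-D3(BJ)/def2-SVP: at B3LYP-D3(BJ)/def2-TZVP the order is kept in 115 of these, turned round in none and too close to call in 12; this pair is among those counted. Where a further pair of the class comes in, take the gap at B3LYP-D3(BJ)/def2-SVP as the estimate of the gap at B3LYP-D3(BJ)/def2-TZVP, usually to within 0.7 kcal/mol; the barriers themselves move at least twice as far: 1.6 kcal/mol in the median against 0.4 kcal/mol; how true either level is lies outside these numbers. With 0.8 kcal/mol, the move of this pair's gap lies beyond the allowance of 0.7 kcal/mol; the order of the two holds, with the (methoxycarbonyl)methyl member the lower at B3LYP-D3(BJ)/def2-SVP as at B3LYP-D3(BJ)/def2-TZVP.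

How often such an estimate holds was counted on some computed cases of the class; for further cases it may hold less often.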